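The ring in which the bonds change holds six atoms, and the reaction as drawn names them: `Cl[C:8]1=[CH:5]C[CH:7]=[CH:1]1.Fc1cc(F)cc([CH:9]=[O:4])c1>>Fc1cc(F)cc([C@H:9]2[C@@H:7]3C[C@@H:5]([C:8](Cl)=[CH:1]3)[O:4]2)c1`. Going round it, they are C7, C1, C8, C5, O4 and C9. As drawn, from left to right, this step is a hetero-Diels-Alder reaction of a diene with a heterodienophile.

The chlorine stands on C8, an inner carbon of the diene. C5 and C7 are the two ends of the diene, linked through the methylene carbon. C7-C9 forms and C5-O4 forms, and these two new bonds join the partners. In the same step C1-C8 rises to a double bond, and C7-C1, C8-C5 and C9-O4 each drop to a single bond. The transition state is endo.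

How high is the saddle point that carries these changes? The same saddle point has several correct barriers, and each belongs to a kind of energy and a starting point. To fix the convention, unless the sentence names something else, read every energy as electronic energy at ωB97M-V/def2-TZVP on geometries from B3LYP-D3(BJ)/def2-SVP in the gas phase and every barrier as measured from the separated molecules. The saddle point has a barrier that comes to 19.5 kcal/mol above the separated molecules, in electronic energy at ωB97M-V/def2-TZVP//B3LYP-D3(BJ)/def2-SVP in the gas phase.

What happens once the vibrations of the molecules enter the count? With zero-point energy included, the step has a barrier that comes to 21.4 kcal/mol above the separated molecules, in electronic energy with zero-point energy at ωB97M-V/def2-TZVP//B3LYP-D3(BJ)/def2-SVP in the gas phase. Enthalpy comes next, and here the step shows a barrier that comes to 20.7 kcal/mol above the separated molecules, in enthalpy at ωB97M-V/def2-TZVP//B3LYP-D3(BJ)/def2-SVP in the gas phase. The enthalpy of activation is the enthalpy of the transition state minus that of the starting molecules.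

Where does free energy place the same point? The harmonic treatment gives a barrier that comes to 34.7 kcal/mol above the separated molecules, in free energy (harmonic, 1 atm) at ωB97M-V/def2-TZVP//B3LYP-D3(BJ)/def2-SVP in the gas phase. With the low modes treated after Grimme, the step has a barrier that comes to 35.8 kcal/mol above the separated molecules, in free energy (low modes after Grimme, 1 atm) at ωB97M-V/def2-TZVP//B3LYP-D3(BJ)/def2-SVP in the gas phase. The standard state is the next thing to change, and the harmonic treatment then gives a barrier that comes to 32.8 kcal/mol above the separated molecules, in free energy (harmonic, 1 M) at ωB97M-V/def2-TZVP//B3LYP-D3(BJ)/def2-SVP in the gas phase. The treatment after Grimme, on that same standard state, gives a barrier that comes to 33.9 kcal/mol above the separated molecules, in free energy (low modes after Grimme, 1 M) at ωB97M-V/def2-TZVP//B3LYP-D3(BJ)/def2-SVP in the gas phase.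

From where is the barrier counted? Up to this point every number starts at the separated molecules. The two partners also form a complex at the reactant end of the path, and this minimum is a starting point of its own. Counted from there, the saddle point has a barrier that comes to 26.4 kcal/mol above the complex of the two partners, in electronic energy at ωB97M-V/def2-TZVP//B3LYP-D3(BJ)/def2-SVP in the gas phase. In free energy, the same count gives a barrier that comes to 29.7 kcal/mol above the complex of the two partners, in free energy (harmonic, 1 M) at ωB97M-V/def2-TZVP//B3LYP-D3(BJ)/def2-SVP in the gas phase. As for the distance between the two zeros, counted from the complex of the two partners the barrier in electronic energy at B3LYP-D3(BJ)/def2-SVP in the gas phase is 9.4 kcal/mol higher than counted from the separated molecules. The depth of the complex is no sharp number here: in a double-zeta basis close partners borrow each other's basis functions, and that lowers both the complex and the transition state by a few kcal/mol against the separated molecules.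

Where does the step lead? The path has a reaction energy that comes to 0.9 kcal/mol between the minima at the two ends of the path, in electronic energy at B3LYP-D3(BJ)/def2-SVP in the gas phase. The step has a reaction energy that comes to -4.6 kcal/mol between the minima at the two ends of the path, in electronic energy at ωB97M-V/def2-TZVP//B3LYP-D3(BJ)/def2-SVP in the gas phase.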